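What sits on the atoms that will react? The starting triene is `C/[C:5]([CH3:7])=[CH:8]/[CH:1]=[CH:11]\[CH:9]=[CH:2]\Cl`. C5 carries two methyl groups, and the methyl carbon C7 with its hydrogen H7 is one of them. C5 is double-bonded to C8, C8 is joined to C1, and C1 is double-bonded to C11. C11 is joined to C9, C9 is double-bonded to C2, and C2 carries the chlorine at the end of the chain. Each of C8, C1, C11, C9 and C2 bears one hydrogen.

Where can H7 go? Two atoms of the chain can take it, C11 and C2. The one-five hydrogen shift to EZ-triene is drawn as `C/[C:5]([CH3:7])=[CH:8]/[CH:1]=[CH:11]\C=C\Cl>>C[C:5](=[CH2:7])/[CH:8]=[CH:1]\[CH2:11]/C=C/Cl`. Here H7-C7 breaks and H7-C11 forms. C7-C5 rises to a double bond, and C8-C1 rises to a double bond. C5-C8 drops to a single bond, and C1-C11 drops to a single bond. The double bond to the chlorine-bearing carbon stays in place.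

The one-seven hydrogen shift to ZZ-triene is drawn as `C/[C:5]([CH3:7])=[CH:8]/[CH:1]=[CH:11]\[CH:9]=[CH:2]\Cl>>C[C:5](=[CH2:7])/[CH:8]=[CH:1]\[CH:11]=[CH:9]/[CH2:2]Cl`. H7-C7 breaks here too, and H7-C2 forms. C7-C5, C8-C1 and C11-C9 each rise to a double bond. C5-C8, C1-C11 and C9-C2 each drop to a single bond. In this product the chlorine stands on a methylene carbon, C2, next to C9.

What would one expect from these drawings alone? The forecaster reasoned that the one-five shift would force a compact arrangement with the chain pinched. The forecaster reasoned that the one-seven shift would run through a helical coil of the triene. It argued that the cis middle double bond would let C7 and C2 face each other across the helix. It thought that the longer loop would take up the partial bonds more comfortably. The forecaster reasoned that the one-five product would lose conjugation and that its transition state would inherit this loss. It expected the one-seven product to keep a conjugated triene. The forecaster expected that the one-seven path would have the clearly lower barrier. It also guessed a value for the gap between the two barriers.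

The level is ωB97M-V/def2-TZVP//B3LYP-D3(BJ)/def2-SVP in the gas phase and the energies are given in electronic energy, unless something else is named; a barrier is counted from the reactant at its lowest located minimum. As to the two barriers, the blind forecast that the one-seven hydrogen shift to ZZ-triene path would have the lower barrier holds: the barrier in electronic energy above the reactant at its lowest located minimum at ωB97M-V/def2-TZVP//B3LYP-D3(BJ)/def2-SVP in the gas phase on the one-seven hydrogen shift to ZZ-triene path, 31.3 kcal/mol, is lower than that on the one-five hydrogen shift to EZ-triene path, 44.4 kcal/mol. The size of the gap is the next matter: the blind forecast of 10.0 kcal/mol for the gap by which the one-seven hydrogen shift to ZZ-triene path would lie below the other, both barriers taken in electronic energy above the reactant at its lowest located minimum at ωB97M-V/def2-TZVP//B3LYP-D3(BJ)/def2-SVP in the gas phase, came out 3.1 kcal/mol too small.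

What does the calculation give for that gap? In the calculation, the barrier in electronic energy above the reactant at its lowest located minimum at ωB97M-V/def2-TZVP//B3LYP-D3(BJ)/def2-SVP in the gas phase of the one-five hydrogen shift to EZ-triene path lies 13.1 kcal/mol above that of the one-seven hydrogen shift to ZZ-triene path. The one-seven hydrogen shift to ZZ-triene path is favoured over the one-five hydrogen shift to EZ-triene path, of the paths computed. A second comparison stands beside it: the barrier in electronic energy above the reactant at its lowest located minimum at B3LYP-D3(BJ)/def2-SVP in the gas phase on the one-seven hydrogen shift to ZZ-triene path, 25.7 kcal/mol, is lower than that on the one-five hydrogen shift to EZ-triene path, 43.0 kcal/mol.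

And the products? The calculation sets the two reaction energies side by side: the reaction energy in electronic energy between the separate, relaxed molecules of the two sides at ωB97M-V/def2-TZVP//B3LYP-D3(BJ)/def2-SVP in the gas phase on the one-five hydrogen shift to EZ-triene path, 8.1 kcal/mol, is higher than that on the one-seven hydrogen shift to ZZ-triene path, 5.7 kcal/mol.

How far has each hydrogen travelled at its transition state? The bond orders are of Wiberg's kind, in the IAO basis and the charges are IAO charges, at B3LYP-D3(BJ)/def2-SVP. The optimised geometry has H7-C11 at 1.45 Å and H7-C7 at 1.44 Å at the transition state of the one-five hydrogen shift to EZ-triene path, and H7-C7 and H7-C11 are about equally far along at the transition state of the one-five hydrogen shift to EZ-triene path. The other saddle point has H7-C2 at 1.35 Å and H7-C7 at 1.38 Å at the transition state of the one-seven hydrogen shift to ZZ-triene path, and at the transition state of the one-seven hydrogen shift to ZZ-triene path, H7-C7 and H7-C2 are about equally far along. The transition state is central in both paths.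

What about the charges on the atoms of the breaking bond? The two paths are about the same in the charge on H7 and the charge on C7, all at the transition state.

H7-C7 is the one bond that both paths break. In the computed structures, H7-C7 at the transition state of the one-five hydrogen shift to EZ-triene path, 1.44 Å, is longer than that bond at the transition state of the one-seven hydrogen shift to ZZ-triene path, 1.38 Å. Does the barrier go along with the H7-C7 distance at the transition state?

In this pair the lower barrier in electronic energy above the reactant at its lowest located minimum at ωB97M-V/def2-TZVP//B3LYP-D3(BJ)/def2-SVP in the gas phase goes with the shorter H7-C7 distance at the transition state.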